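`CC(=O)[N-:6]/[N+:9](C)=[N:1]/C.CC[C:2]#[C:5]C`

Which bonds at N1, N6, C2 and C5 have to be made and broken in the step `CC(=O)[N-:6]/[N+:9](C)=[N:1]/C.CC[C:2]#[C:5]C>>CC[C:2]1=[C:5](C)[N:1](C)[N:9](C)[N:6]1C(C)=O`? As drawn, from left to right, this step is a 1,3-dipolar cycloaddition of an azimine to an alkyne. N1-C5 and N6-C2 are the two bonds to be made, and no bond breaks outright. The left side holds two molecules. One is the azimine `C/[N:1]=[N+:9](\C)[N-:6]C(C)=O`, an open chain of three nitrogen atoms in the sequence N1, N9, N6, with a formal positive charge on N9 and a formal negative charge on N6. The other is the alkyne `C[C:5]#[C:2]CC`, whose triple bond runs between C2 and C5. The right side holds one neutral molecule, `CC[C:2]1=[C:5](C)[N:1](C)[N:9](C)[N:6]1C(C)=O`, with a five-membered ring made up of the three nitrogen atoms and the two alkyne carbons. N1-N9, drawn double in the azimine, drops to a single bond. C5-C2, drawn triple in the alkyne, drops to a double bond inside the ring. The formal charges on N6 and N9 are absent from the product as drawn. N1 bears a methyl group and meets C5, which also bears a methyl group; N6 bears an acetyl group and meets C2, which bears an ethyl group. N9, the central nitrogen, bears a methyl group of its own. In this class two molecules become one; each reaction energy is the difference between the separate, relaxed molecules of the two sides: what the product side has, less what the reactant side has; everything here is at B3LYP-D3(BJ)/def2-SVP in the gas phase, the geometries and harmonic frequencies too. This step's reaction energy is -66.4 kcal/mol in electronic energy and -62.3 kcal/mol with zero-point energy: a correction of +4.1 kcal/mol. Joining two molecules into one turns part of their free motion into vibrations; each vibration holds zero-point energy even at absolute zero, and the product side carries more of that energy. Over 22,029 computed steps of every class in which two molecules become one (up to 28 non-hydrogen atoms), the median of the corrections is +4.5 kcal/mol and four in five fall between +3.4 kcal/mol and +5.6 kcal/mol; a step of an unknown class can go by this: add 4.5 kcal/mol to its electronic reaction energy, give or take 1.1 kcal/mol. That count is mostly of cycloadditions, though, and a whole class of any kind can lie outside its margin. Counting this class alone, 413 steps give a median correction of +4.1 kcal/mol, four in five between +3.6 kcal/mol and +4.5 kcal/mol; this step's own correction lies inside that range. With the class known, add 4.1 kcal/mol to a further step's electronic reaction energy to get the one with zero-point energy, with a margin of 0.5 kcal/mol (how far that range reaches from its median); the margins told here describe the correction's spread, not the reaction energy's accuracy. On this step, by the count of molecules alone, -66.4 kcal/mol plus 4.5 kcal/mol gives -61.9 kcal/mol, 0.4 kcal/mol from the computed -62.3 kcal/mol: inside the count's margin of 1.1 kcal/mol. The class's rule on this step: -66.4 kcal/mol plus 4.1 kcal/mol gives -62.3 kcal/mol, which is the computed value to the tenth; on this step the class's rule is the closer of the two.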